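Start with what sits on the reacting atoms in `CC[N:9]=[N+:3]=[N-:8].FC(F)(F)OC[C:7]#[CH:6]>>CC[n:9]1[n:3][n:8][c:7](COC(F)(F)F)[cH:6]1`. The step drawn here, read from left to right, is a 1,3-dipolar cycloaddition of an azide to an alkyne.

The molecule on the left is ethyl azide, `CC[N:9]=[N+:3]=[N-:8]`: a chain of three nitrogens, N9, N3 and N8, with the ethyl group on N9, a positive formal charge on the middle atom N3 and a negative formal charge on the end atom N8. Its partner, `[CH:6]#[C:7]COC(F)(F)F`, is a terminal alkyne. C6 is the alkyne end and carries one hydrogen. C7 carries a methylene group, and that methylene is joined through an oxygen to a trifluoromethyl group. Two new bonds form, N9-C6 and N8-C7, and they join the two molecules into `CC[n:9]1[cH:6][c:7](COC(F)(F)F)[n:8][n:3]1`, a triazole with a ring of five atoms: N9, N3, N8, C7 and C6. The triple bond C6-C7 and the azide links N9-N3 and N3-N8 stand in the product as ring bonds, and the product carries no formal charges.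

The barriers told here are electronic energies, all at B3LYP-D3(BJ)/def2-SVP; each barrier stands above the separated molecules; a solvent model enters by single points alone, on the geometries optimised in the gas phase. This step has a barrier of 11.1 kcal/mol in the gas phase and one of 13.2 kcal/mol in a conductor-like polarizable continuum model of acetonitrile, and the shift is +2.1 kcal/mol. Among the steps counted for the class, 486 in all, the shift of the barrier has +2.0 kcal/mol as its median and +1.0 kcal/mol to +3.1 kcal/mol as the span of eight in ten; this step is one of the counted; it lies within that span. If a further step of this class is in question, the barrier in the gas phase plus 2.0 kcal/mol serves as the estimate of the one in the conductor-like model of acetonitrile; that estimate has a margin of 1.1 kcal/mol (so far does the span reach from its median); the margin speaks of the shift alone and leaves open whether the continuum model is right; at 1.1 kcal/mol the margin is over half of the median's 2.0 kcal/mol: the rule says which way the barrier shifts rather than how far. On the present step 11.1 kcal/mol plus 2.0 kcal/mol comes out at 13.1 kcal/mol, and the calculation in the conductor-like model of acetonitrile has 13.2 kcal/mol, so that 0.1 kcal/mol lies between the two, inside the margin; with nothing added the gap would be 2.1 kcal/mol.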